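`C[C:9]1=[C:6](F)[CH2:1][N:5]=[N:8][CH2:4]1>>C[C:9]([C:6](F)=[CH2:1])=[CH2:4].[N:5]#[N:8]`

`C[C:9]1=[C:6](c2ccccc2F)[CH2:1][N:5]=[N:8][CH2:4]1>>C[C:9]([C:6](c1ccccc1F)=[CH2:1])=[CH2:4].[N:5]#[N:8]`

As drawn, from left to right, either reaction is a retro-Diels-Alder loss of dinitrogen from a 3,6-dihydropyridazine to a diene.

What stays the same in the fluoro member and the 2-fluorophenyl member is the ring: six atoms, four of them carbon and two of them adjacent nitrogens. Its atoms run in the order C1, N5, N8, C4, C9, C6, with a double bond between N5 and N8, a double bond between C6 and C9, and methylene carbons at C1 and C4. A methyl group stands on C9 in both molecules. The bonds C1-N5 and C4-N8 break in the reaction, and no bond forms between atoms that were apart. C1-C6 rises to a double bond, C9-C4 rises to a double bond, C6-C9 drops to a single bond, and N8-N5 rises to a triple bond. The one change lies on C6. In the fluoro member a fluorine atom is bonded directly to C6; in the 2-fluorophenyl member C6 carries a benzene ring through one ring carbon, and the fluorine stands on the neighbouring ring carbon. C6 itself belongs to neither breaking bond: it is next to C1, which loses its bond to N5. The products are dinitrogen, from N5 and N8, and an open-chain diene with the carbon chain C1, C6, C9, C4, which keeps the methyl group on C9 and the varied group on C6.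

The two barriers have the same kind of zero: the reactant at its lowest located minimum; the barriers are given in electronic energy, all of them at B3LYP-D3(BJ)/def2-SVP; each structure is the one optimised in the gas phase, with the solvent model added by a single-point calculation; gaps of 1.0 kcal/mol or less are left uncalled.

The fluoro member's barrier stands at 10.7 kcal/mol and the 2-fluorophenyl member's at 11.6 kcal/mol in the gas phase; with 0.9 kcal/mol between the two, the barriers are too close to call.

In a conductor-like polarizable continuum model of toluene the barrier is 11.7 kcal/mol for the fluoro member and 12.8 kcal/mol for the 2-fluorophenyl member: the two lie 1.1 kcal/mol apart, and the fluoro member has the lower barrier.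

Set against the gas phase, the conductor-like model of toluene moves the fluoro member's barrier by +1.0 kcal/mol and the 2-fluorophenyl member's by +1.2 kcal/mol; the gap between the two, counted as the 2-fluorophenyl member's barrier less the fluoro member's, changes from +0.9 kcal/mol to +1.1 kcal/mol, by 0.2 kcal/mol.

Over 315 counted pairs, made of 253 reactions of this class, barriers move by 1.1 kcal/mol in the median, gaps by 0.2 kcal/mol, each taken without its sign; in eight of ten pairs the gap moves by 0.4 kcal/mol at most; 144 of the pairs have a gap that is called in the gas phase: in the conductor-like model of toluene the order is kept in 127 of these, turned round in none and too close to call in 17; this pair is among those counted.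

When a further pair of the class is taken up, the gap in the conductor-like model of toluene is estimated as the gap in the gas phase, plus or minus 0.4 kcal/mol in eight cases of ten; the barriers themselves move at least twice as far: 1.1 kcal/mol in the median against 0.2 kcal/mol; these numbers leave aside how near the continuum model comes to the truth.

Here the gap moves by 0.2 kcal/mol, which is within the allowance of 0.4 kcal/mol; too close to call in the gas phase, the pair's order is called in the conductor-like model of toluene: the fluoro member has the lower barrier.

How often such an estimate holds was counted on some computed cases of the class; for further cases it may hold less often.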